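The bonds to be made and broken in the labelled reaction `CO[C:3](=O)[C@@:6]1(C)[CH:2]=[CH:8][CH:5]=[C:4]1OC(C)C>>CO[C:3](=O)[C@@H:2]1[C:6](C)=[C:4](OC(C)C)[CH:5]=[CH:8]1` are these: C3-C2 forms, and C3-C6 breaks. The step drawn here, read from left to right, is a [1,5]-sigmatropic shift of an acyl group around a cyclopentadiene ring.

The reactant is a cyclopentadiene whose ring consists of five carbons: C6, C2, C8, C5 and C4 in that sequence, with C4 bonded back to C6. C6 is the saturated ring carbon and a stereocentre as drawn. It carries no hydrogen, and its four carbon neighbours are the ring atoms C2 and C4, a methyl group, and C3. C3 is the carbonyl carbon of a methyl ester group, bearing the carbonyl oxygen and a methoxy group. The ring holds two double bonds, C2-C8 and C5-C4, joined by the single bond C8-C5. C2, C8 and C5 each bear one hydrogen, and C4 bears an isopropoxy group through its oxygen. C4 is therefore a ring neighbour of C6, on the side opposite C2.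

In the reaction, one bond to C3 is exchanged for another. The C3-C6 bond breaks and the C3-C2 bond forms, in the same step, between ring atoms that are directly bonded to each other in both structures. C3 retains its oxygen atoms and the methoxy group. Within the ring, C6-C4 rises to a double bond and C8-C5 rises to a double bond, while C2-C8 drops to a single bond and C5-C4 drops to a single bond. The new saturated ring carbon and stereocentre of the product is C2, which bears its hydrogen and the ester group. The new double bonds link the methyl-bearing C6 to the isopropoxy-bearing C4, and C8 to C5.

Counted from the reactant at its lowest located minimum; in this class one molecule passes through the saddle point; all at B3LYP-D3(BJ)/def2-SVP, geometries and harmonic frequencies too, as an ideal gas at 298.15 K and 1 atm. Added here are the changes in zero-point energy and thermal enthalpy and the entropy term, which is minus the temperature times the change in entropy. In electronic energy 29.6 kcal/mol, in free energy 28.9 kcal/mol: this reaction's correction comes to -0.7 kcal/mol. Over 145 counted reactions of the class: a median of -0.6 kcal/mol, -1.4 kcal/mol to +0.1 kcal/mol for four in five; here it lies inside that range. For a further reaction of the class: its electronic barrier less 0.6 kcal/mol, margin 0.8 kcal/mol: enough in at least four of five counted reactions. 29.6 kcal/mol less 0.6 kcal/mol leaves 29.0 kcal/mol; computed: 28.9 kcal/mol; the gap, 0.1 kcal/mol, lies inside the margin.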